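Student: Which bonds change when this amino-substituted dicarbonyl compound rearranges, and what happens to its barrier from one kind of calculation to another?

Tutor: Begin with the groups drawn around the reacting atoms in `C[C:7](=O)[C:9](=[O:1])/[CH:2]=[CH:5]/N>>C[C:7](=O)[CH:5](N)[CH:2]=[C:9]=[O:1]`. What is called its class here: steps of two public data sets, computed anew, whose bonds form, break and change in order between the same elements and in the same pattern as this one's. In the reactant, C7 is a ketone carbon: it bears a methyl group and a doubly bonded oxygen, and its remaining bond runs to C9. C9 is a second carbonyl carbon, carrying O1, so the two carbonyl groups stand side by side. C9 is also bonded to C2, and C2 is joined by a double bond to C5. C2 and C5 each bear one hydrogen, and C5 bears an amino group as well. The double bond is drawn trans, and the molecule as drawn is an open chain with no formal charges.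

Now take the change. The acetyl group, which is C7 with its methyl group and its oxygen, leaves C9 and attaches to C5. In terms of bonds, C9-C7 breaks and C7-C5 forms in the same step. C2-C5 drops to a single bond, and C9-C2 rises to a double bond. At the saddle point, C7, C9, C2 and C5 form a four-membered ring, and C9-O1 lies outside it. The product, `C[C:7](=O)[CH:5](N)[CH:2]=[C:9]=[O:1]`, is a ketene: C9 now bears two double bonds, one to C2 and one to O1, and C5 now bears the acetyl group along with its amino group and hydrogen.

Both barriers are electronic energies in the gas phase, counted from the minimum at the reactant end of the path, on geometries from B3LYP-D3(BJ)/def2-SVP. This step's barrier reads 66.3 kcal/mol at M06-2X/def2-TZVP and 65.9 kcal/mol at ωB97M-V/def2-TZVP, a move by -0.4 kcal/mol. That move has a median of +0.4 kcal/mol in its class (808 steps computed alike) and runs from -1.1 kcal/mol to +2.2 kcal/mol in eight of ten: this step lies inside that span. The class's median move, +0.4 kcal/mol, is small: what counts on a next step of this class computed alike is the allowance: the barrier at M06-2X/def2-TZVP with the median added came within 1.8 kcal/mol of the barrier at ωB97M-V/def2-TZVP in eight of ten or more of these steps. On this step itself 66.3 kcal/mol with the median added gives 66.7 kcal/mol, 0.8 kcal/mol from the 65.9 kcal/mol at ωB97M-V/def2-TZVP: within that allowance; with nothing added the two barriers lie 0.4 kcal/mol apart; this step is one of the 808 steps counted.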